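At the reactant end of the path no bond has started to change, and the molecule is a single bicyclic lactone, `CC(=O)O[C@H]1C(C)(C)[C@H:9]2[C:3](=O)[O:2][C@@H:7]1[CH:4]=[CH:5]2`. The step as drawn runs `CC(=O)O[C@H]1C(C)(C)[C@H:9]2[C:3](=O)[O:2][C@@H:7]1[CH:4]=[CH:5]2>>O=[C:3]=[O:2].CC(=O)O[C@H]1C(C)(C)[CH:9]=[CH:5][CH:4]=[CH:7]1`. The step drawn here, read from left to right, is a retro-Diels-Alder loss of carbon dioxide from the bicyclic adduct of a 2-pyrone and an alkene.

How is the reactant built? C9 and C7 are its two bridgeheads, and three bridges of two atoms each run between them. One bridge is the cyclic ester link: C3 is bonded to C9, carries the carbonyl oxygen and is singly bonded to O2, and O2 is bonded to C7. A second bridge holds C5, bonded to C9, and C4, bonded to C7; C5-C4 is drawn double in the reactant. The third bridge is made of two saturated carbons that carry no labels.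

What sits on and next to the reacting atoms? C9 bears one hydrogen, and its neighbour in the third bridge is a quaternary carbon with two methyl groups. C7 also bears one hydrogen, and its neighbour in that bridge is a carbon with one hydrogen and an acetoxy group. C4 and C5 bear one hydrogen each, and C3 bears none.

Which bonds are cut? There are two: C9-C3 breaks and C7-O2 breaks. Both belong to the ester bridge, one at each bridgehead. No bond forms between atoms that were unbonded in the reactant.

What leaves? The ester bridge departs as `O=[C:3]=[O:2]`, made of C3, O2 and the carbonyl oxygen. O2-C3 rises to a double bond.

What stays behind? The remainder is `CC(=O)O[C@H]1C(C)(C)[CH:9]=[CH:5][CH:4]=[CH:7]1`, a six-membered ring of C9, C5, C4, C7 and the two carbons of the third bridge. C9-C5 rises to a double bond, C4-C7 rises to a double bond, and C5-C4 drops to a single bond. The ring is now a cyclohexadiene whose two double bonds are joined through C5-C4. The carbon with the two methyl groups stands next to C9, and the carbon with the acetoxy group stands next to C7.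

That leaves the path between these two ends. Where on it does the saddle point lie, and how far have C9-C3 and C7-O2 come there?

Energies are electronic, at B3LYP-D3(BJ)/def2-SVP in the gas phase, counted from the minimum at the reactant end of the path; how far a bond has come means the share made of its change in Wiberg bond order between the path's two ends. The step has a barrier of 32.9 kcal/mol and a reaction energy of -11.1 kcal/mol. The saddle point has C9-C3 at 1.79 Å (bond order 0.58) and C7-O2 at 2.19 Å (bond order 0.27). On the mean the two breaking bonds have come 55% of their way at the saddle point; the 246 steps of its class computed alike show a median of 54%, eight of ten between 53% and 55%: this step lies at the upper edge of that span, within a point of its end. Up to a reaction energy of -9.5 kcal/mol, their median, these steps make up the more downhill half, with saddle points at a median of 54%; the other half at 54%: within a point of each other: in this class the two halves do not part; this step is of the more downhill half. The 167 classes computed alike, cut in three by their median reaction energies: in the most downhill third (-107.9 kcal/mol to -35.0 kcal/mol) the classes' saddle points lie at a median of 26%, in the middle third at 39%, in the third at the uphill end (-7.8 kcal/mol to +38.4 kcal/mol) at 51%; this step's class, at -9.5 kcal/mol, is of the middle third; for related steps textbooks know this direction, the more downhill the earlier the saddle point, as the Hammond postulate. Over the steps of this step's class the bond in C9-C3's place is the further along at the saddle point in 0 of every 100, the one in C7-O2's place in 100; in 0 the two are level or no call can be made; in this step C7-O2 is the further along. On a next step of this step's class allow for one point to either side of the class's median: eight of ten or more of its steps lie within that.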